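I start from the drawing. The reactant is `C/[CH:5]=[C:3](\N)[CH2:2][CH:1]=O`. C3 carries the amino group and is doubly bonded to C5. C5 carries a methyl group and one hydrogen. C3 is also joined to the methylene C2, and C2 holds the aldehyde carbon C1. The product is `C[CH:5]1[C:3](N)([CH:1]=O)[CH2:2]1`. There I see a ring of three carbons, C2, C3 and C5. The aldehyde carbon C1 now hangs on C3, next to the amino group.

I list what must change. C2-C5 forms. C3-C1 forms. C2-C1 breaks. C3-C5 drops to a single bond. So the formyl group moves from one carbon to its neighbour, and the carbon it leaves closes the ring onto the alkene end. The reacting atoms C1, C2, C3 and C5 form a ring of four atoms at the transition state.

My questions are these. Where on the path does the transition state lie? How high is it? Does the formyl group let go of C2 while it takes hold of C3, or does one of these events wait for the other? And where do the atoms stand once the bond changes are done?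

I need conventions before I read anything. On bonding, the bond orders are of Wiberg's kind, in the IAO basis. On energies, the level is B3LYP-D3(BJ)/def2-SVP in the gas phase and the energies are given in electronic energy, unless something else is named; a barrier is counted from the minimum at the reactant end of the path.

Now I walk the path from the reactant end. I stop at the top of the climb. There I want to see three distances at once: the migrating carbon to its new partner, the migrating carbon to its old partner, and the ring-closing contact. In the calculation, 30% into the stretch of the path in which the bonds change, the electronic energy at B3LYP-D3(BJ)/def2-SVP in the gas phase stands at 70.9 kcal/mol above the minimum at the reactant end of the path; C2-C5 is 2.17 Å long (bond order 0.41), C3-C1 is 1.68 Å long (0.65), C2-C1 is 1.51 Å long (0.94). That stop is the saddle point itself, for the transition state lies at 30% of the stretch of the path in which the bonds change.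

How high is that climb, stated as a barrier? The computed path has a barrier in electronic energy above the minimum at the reactant end of the path at B3LYP-D3(BJ)/def2-SVP in the gas phase that comes to 70.9 kcal/mol. A single-point energy on the same geometries yields a barrier in electronic energy above the minimum at the reactant end of the path at ωB97M-V/def2-TZVP//B3LYP-D3(BJ)/def2-SVP in the gas phase that comes to 69.7 kcal/mol.

Next I settle the sequence question for the formyl group. I compare its old bond with its new one over the whole path. The bond orders show that along the path C2-C1 lags behind C3-C1. I ask the same of the ring closure against the old bond, and along the path C2-C1 lags behind C2-C5.

One stop remains. I go to the end of the stretch and look at the same three distances, above all at the gap between the methylene carbon and the formyl carbon. In the computed structure there, 100% into the stretch of the path in which the bonds change, the electronic energy at B3LYP-D3(BJ)/def2-SVP in the gas phase stands at 29.7 kcal/mol above the minimum at the reactant end of the path; C2-C5 is 1.49 Å long (bond order 0.99), C3-C1 is 1.46 Å long (1.05), C2-C1 is 2.20 Å long (0.18).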